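Student: What happens when `C=COC(O)(O)O` falls apart into `O=C(O)O`, `C=C=O` and `[H][H]`, and how high is the climb?

On seeing the structures, the forecaster thought of a closed loop in which everything would happen in a single event. Before I retell the rest, let us read that loop off the drawing, `C=[CH:7][O:5][C:2](O)(O)[OH:3]>>O[C:2](O)=[O:3].C=[C:7]=[O:5].[H][H]`. Start at the hydroxyl hydrogen H3, go to its oxygen O3, on to the carbon C2 that carries four oxygens, across the ether oxygen O5 to the vinylic carbon C7, and end at H7, the hydrogen on C7. That makes six atoms, and the reacting atoms form a ring of six atoms at the transition state. Within it, H3-H7 forms, while C7-H7 breaks, C2-O5 breaks and O3-H3 breaks. As drawn, C2-O3 rises to a double bond and C7-O5 rises to a double bond.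

Now the reasoning toward numbers. The forecaster reasoned that expelling the two hydrogens as a molecule should be costly, since two strong bonds to hydrogen would have to give way while the two hydrogens meet as proton and hydride. It expected little polarisation to help the cleavage at the vinylic carbon. The forecaster argued that a pull from the products would ease the cost, since the carbon with four oxygens would become a carbonyl carbon and the other two fragments would be stable closed-shell molecules. The barrier should therefore lie above that of ordinary pericyclic reactions and below that of a four-centre loss of the same molecule. On geometry, the forecaster judged the carbon-oxygen bond in the loop to be the weakest link and expected it to be clearly stretched. The new bond between the hydrogens was thought to be already on its way at the saddle point, since the forecaster assumed that only the final contraction would come afterwards. With one bond partly gone and the other partly made, the forecaster concluded that the saddle point would sit in the middle of the path.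

Then to the computed structure, beginning with the hydrogens. The optimised saddle point has an H3-H7 distance of 0.96 Å at the transition state, against an H3-H7 distance of 0.76 Å at the product end of the path. On this distance, the blind forecast of 1.05 Å for H3-H7 at the transition state is 0.09 Å longer than the calculated value and counts as a hit. The ether link comes next: the calculation starts from a C2-O5 distance of 1.40 Å at the reactant end of the path and arrives at a C2-O5 distance of 2.30 Å at the transition state. The forecast of 1.95 Å for C2-O5 is 0.35 Å shorter than the calculated value.

How far have the bonds come? A word on definitions: the bond orders are of Wiberg's kind, in the IAO basis and the charges are IAO charges, at B3LYP-D3(BJ)/def2-SVP. By that measure C2-O5 has covered 87% of the way to its product bond order at the transition state, and H3-H7 has covered 37% of the way to its product bond order. For the old links to the hydrogens, C7-H7 has covered 50% of the way to its product bond order, and O3-H3 has covered 52% of the way to its product bond order. Over the set, the four forming and breaking bonds have made 57% of their change in bond order on average. As to where the saddle point sits, the blind forecast that the transition state would be central holds: this is a central transition state.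

Finally the height you asked about. For the convention, energies are given in electronic energy at ωB97M-V/def2-TZVP//B3LYP-D3(BJ)/def2-SVP in the gas phase, unless something else is named, and a barrier is counted from the minimum at the reactant end of the path. The climb from `C=COC(O)(O)O` comes out in the calculation as a 56.9 kcal/mol barrier in electronic energy above the minimum at the reactant end of the path at ωB97M-V/def2-TZVP//B3LYP-D3(BJ)/def2-SVP in the gas phase. Regarding that height, the blind forecast of 60.0 kcal/mol for the barrier in electronic energy above the minimum at the reactant end of the path at ωB97M-V/def2-TZVP//B3LYP-D3(BJ)/def2-SVP in the gas phase lies 3.1 kcal/mol over the calculated value.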